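`C[C:4]#[N+:8][C-:3](c1cc(F)cc(F)c1)[CH:2]=[C:6](C)[CH3:7]`

Groups first, read straight off the drawing. C4, the nitrile carbon, carries a methyl group and a triple bond to N8, which has the formal plus charge. C3 has the formal minus charge and carries a phenyl ring with fluorine on both meta positions, plus the vinyl carbon C2, which has one hydrogen. C6, the far vinyl carbon, is double-bonded to C2 and carries two methyl groups; C7 is the carbon of one of them, and H7 is one of its three hydrogens. The reaction as drawn: `C[C:4]#[N+:8][C-:3](c1cc(F)cc(F)c1)[CH:2]=[C:6](C)[CH3:7]>>C/[CH:4]=[N:8]/[C:3](c1cc(F)cc(F)c1)=[CH:2]\[C:6](C)=[CH2:7]`. The step drawn here, read from left to right, is a [1,6] shift of hydrogen from a methyl group, cis to the dipole on the far carbon of the vinyl group, to the nitrile carbon of a C-vinyl nitrile ylide, giving a 2-azatriene.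

The path of the hydrogen spans the chain C7, C6, C2, C3, N8, C4. The H7-C7 bond breaks and the H7-C4 bond forms in the same step. C7-C6 rises to a double bond, and C7 is now a methylene end with two hydrogens. C6-C2 drops to a single bond. C2-C3 rises to a double bond. The nitrile carbon now bears H7, its methyl group and a double bond to N8, and the product `C=C(C)/C=C(\N=C\C)c1cc(F)cc(F)c1` carries no formal charges.

On geometries from B3LYP-D3(BJ)/def2-SVP throughout: electronic energies in the gas phase, with barriers from the reactant at its lowest located minimum. From B3LYP/def2-SVP to B3LYP-D3(BJ)/def2-SVP this step's barrier goes from 11.7 kcal/mol to 10.9 kcal/mol: by -0.8 kcal/mol. In its class 166 steps are computed alike, median move -1.9 kcal/mol; eight of ten are found in the span from -3.2 kcal/mol to -0.7 kcal/mol: this step lies inside that span. The class's median added to the barrier at B3LYP/def2-SVP estimates the barrier at B3LYP-D3(BJ)/def2-SVP for a next step computed alike, 1.3 kcal/mol being the allowance: it held in eight of ten or more of these steps. With no median added, this step's two barriers, 11.7 kcal/mol and 10.9 kcal/mol, are 0.8 kcal/mol apart; after the median is added the sum, 9.8 kcal/mol, stands 1.1 kcal/mol away, within the allowance; here the barrier at B3LYP/def2-SVP taken as it is lies nearer than the sum. This step is itself among the 166 steps counted.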